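`[Rh+2:3]<-1<-2<-3<-4([O:1]C(=[O:4])C)(<-[n:2]5c(cccc5C(=O)c5cccc(O)c5)-c5[cH:6]c([OH:5])ccc5)<-[c-]5(C)[c]4([c]1([c]3(C)[c]25C)C)C`

Both sides of the step keep the ring of five methyl-bearing carbons on Rh3, keep N2 on the metal, and leave the ketone arm and both hydroxyl groups in place. You asked what this step costs, and the drawing is the place to start: `[Rh+2:3]<-1<-2<-3<-4([O:1]C(=[O:4])C)(<-[n:2]5c(cccc5C(=O)c5cccc(O)c5)-c5[cH:6]c([OH:5])ccc5)<-[c-]5(C)[c]4([c]1([c]3(C)[c]25C)C)C>>[Rh+2:3]<-1<-2<-3<-4<-5([c:6]6c(-c7cccc([n:2]75)C(c5cccc(O)c5)=O)cccc6[OH:5])(<-[O:1]=C([OH:4])C)<-[c]5(C)[c]1(C)[c]2([c]4([c-]53C)C)C`

The step is a carbon-hydrogen cleavage at rhodium in which a bound carboxylate takes the hydrogen. By the drawing, Rh3-C6 and H6-O4 form, and C6-H6 breaks. Both energies and geometries stem from a neural network potential named OrbMol v2. In the starting complex Rh3 carries pentamethylcyclopentadienyl and acetate. N2 of the pyridine holds the same metal, O1 is the acetate oxygen on Rh3, and O4 is the free acetate oxygen. The drawing leaves it out, but at the start C6 is in contact with Rh3. The start is the form with one arm of the carboxylate free, and the cost of reaching it from the chelate is not counted. The whole carries one positive charge, and no counterion was included.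

A forecaster saw the structures, the kind of step and a remark on the starting form, and no number. The forecaster reasoned that the cationic charge left the rhodium strongly electrophilic, that O4 lay close to H6, and that C6, already touching Rh3, had paid much of the cost of bringing the arene to the metal. From this it pictured a short, concerted, internally assisted proton transfer over a modest barrier. It weighed the hydroxyl beside C6, which donated electrons to help the metal attack but added some crowding against the methyl-bearing ring and the pyridine, and it gave the distant ketone little weight, judging that these effects largely offset one another. For the end of the step it set a strong Rh3-C6 bond in a five-membered metallacycle against acetic acid held through O1, a neutral ligand weaker than acetate, and it settled on slight exothermicity. At the saddle point it pictured Rh3-C6 nearly formed and C6-H6 clearly stretched, with the proton roughly midway to O4 but still nearer carbon.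

OrbMol v2 approximates ωB97M-V/def2-TZVPD; a small network taught at that level on like steps corrected its electronic energies. The electronic energies contain no zero-point energy, while a hydrogen moves in this step. Gas-phase electronic energy is meant, counted from the starting minimum. The step has to climb a 16.7 kcal/mol barrier. A single initial conformer underlies the barrier. For the barrier the guess came to 11.0 kcal/mol, 5.7 kcal/mol too low. The step ends 4.5 kcal/mol above its start, which leaves a return barrier of 12.2 kcal/mol. For end minus start the forecast came to -3.0 kcal/mol, 7.5 kcal/mol too low.

Now follow the atoms. In the first minimum Rh3-C6 is 2.43 Å, at the saddle point 2.21 Å, in the second minimum 2.04 Å. The guess of 2.17 Å for Rh3-C6 in the transition state ended up 0.04 Å too short. C6-H6 passes from 1.09 Å in the first minimum to 1.36 Å at the transition state, and H6-O4 passes from 1.28 Å in the transition state to 0.99 Å in the second minimum. The guess that the proton would still be nearer carbon at the saddle did not hold, as it lies nearer O4. On C6-H6 at the saddle the forecaster named 1.33 Å, which is 0.03 Å too short. The angle C6-H6-O4 is 169° in the transition state; at the transition state the angle N2-Rh3-C6 is 75°, in the second minimum 77°. Rh3-N2 goes from 2.19 Å in the first minimum to 2.14 Å at the transition state and to 2.13 Å in the second minimum, and at the saddle point Rh3-O1 stands at 2.11 Å; it is 2.07 Å in the first minimum and 2.16 Å in the second minimum. H5 is the hydroxyl hydrogen on the arene, the one that starts out facing O4. In the first minimum H5···O4 is 1.6 Å, at the transition state 2.5 Å, in the second minimum 3.3 Å. The earlier and later steps of the cycle were not calculated.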